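Start with what the drawing puts on and next to the reacting atoms: `CN(C)[C:8](=O)[O:9]/[CH:2]=[CH:5]\[CH:6]=[N:1]\C>>CN(C)[C:8](=O)[N:1](C)/[CH:6]=[CH:5]\[CH:2]=[O:9]`. The step drawn here, read from left to right, is a 1,5-shift of an acyl group from oxygen to nitrogen. What do you find at the two ends of the chain in the reactant? At one end stands O9, bonded to C2 and to C8, the carbonyl carbon of a carbamoyl group; C8 also bears a dimethylamino group. At the other end stands N1, an imine nitrogen with a methyl group, doubly bonded to C6. Between them lie C2, C5 and C6, each with one hydrogen: C2 and C5 share a double bond, C5 and C6 a single bond. Which bonds must change? O9-C8 breaks and N1-C8 forms, moving the carbamoyl group to the nitrogen end. The chain answers in the drawing: C2-O9 rises to a double bond, C5-C2 drops to a single bond, C6-C5 rises to a double bond, and N1-C6 drops to a single bond. What is new in the product? C2 is now an aldehyde carbon, and N1 is a urea nitrogen bearing the methyl group, C6 and C8. Geometries from B3LYP-D3(BJ)/def2-SVP; on them electronic energies in the gas phase, barriers from the reactant at its lowest located minimum. 18.6 kcal/mol at B3LYP-D3(BJ)/def2-SVP, 21.3 kcal/mol at B3LYP-D3(BJ)/def2-TZVP: this step's barrier moves by +2.7 kcal/mol between the two. For that change the class's median is +2.0 kcal/mol over 146 steps computed alike; eight of ten lie between +0.8 kcal/mol and +2.7 kcal/mol; this step lies at the upper edge of that span. For a next step computed alike expect the barrier at B3LYP-D3(BJ)/def2-TZVP within 1.2 kcal/mol of its barrier at B3LYP-D3(BJ)/def2-SVP plus the class's median: eight of ten or more of the counted steps lay inside. Taken as it is, this step's barrier at B3LYP-D3(BJ)/def2-SVP misses the one at B3LYP-D3(BJ)/def2-TZVP by 2.7 kcal/mol; with the median added it reads 20.6 kcal/mol and misses by 0.7 kcal/mol: within the allowance. The 146 steps counted include this step.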